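`C[C:1]1=[C:3](c2cccc(F)c2)[CH2:6]C[CH2:4]1`

Let us begin with what sits on the ring. We have a five-membered ring with a double bond between C1 and C3. C1 carries a methyl group and C3 carries a fluorophenyl group. C4 stands next to C1 and holds H4, while C6 stands next to C3 and holds H6. One unlabelled methylene links C4 and C6.

We write the step on the board: `C[C:1]1=[C:3](c2cccc(F)c2)[CH2:6]C[CH2:4]1>>C[C:1]1=[CH:4]C[CH:6]=[C:3]1c1cccc(F)c1.[H][H]`.

The step drawn here, read from left to right, is a loss of dihydrogen from a five-membered ring (a 1,4-elimination across the ring).

Reading the drawing, H6-C6 and C4-H4 break and H6-H4 forms. C1-C4 and C6-C3 each rise to a double bond, and C3-C1 drops to a single bond.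

What would one expect from the structures alone? The forecaster reasoned that the step trades two carbon-hydrogen bonds for H6-H4 and one further carbon-carbon pi bond. It expected that exchange to cost energy. The forecaster thought the conjugation of the new diene would win back only part of the cost. For the barrier, the forecaster reasoned that the saddle point should lie well above the products. It expected the two carbon-hydrogen bonds to stretch far while the new bond between the hydrogens stayed long. The forecaster thought a five-membered ring would make the approach of the two hydrogens tight. It reasoned that the aryl and methyl groups would help only modestly, since the breaking bonds would lie on other carbons.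

We fix our terms first: energies are given in electronic energy at ωB97M-V/def2-TZVP//B3LYP-D3(BJ)/def2-SVP in the gas phase and a barrier is counted from the reactant at its lowest located minimum, unless something else is named.

For this saddle point the calculation finds a barrier that comes to 64.6 kcal/mol in electronic energy above the reactant at its lowest located minimum at ωB97M-V/def2-TZVP//B3LYP-D3(BJ)/def2-SVP in the gas phase.

The blind forecast of 72.0 kcal/mol for the barrier in electronic energy above the reactant at its lowest located minimum at ωB97M-V/def2-TZVP//B3LYP-D3(BJ)/def2-SVP in the gas phase came out 7.4 kcal/mol too high.

Now we walk through the kinds of energy. Adding the zero-point term, we arrive at a barrier that comes to 59.5 kcal/mol in electronic energy with zero-point energy above the reactant at its lowest located minimum at ωB97M-V/def2-TZVP//B3LYP-D3(BJ)/def2-SVP in the gas phase. The next kind brings a barrier that comes to 59.1 kcal/mol in enthalpy above the reactant at its lowest located minimum at ωB97M-V/def2-TZVP//B3LYP-D3(BJ)/def2-SVP in the gas phase. Moving on, we write down a barrier that comes to 59.9 kcal/mol in free energy (harmonic, 1 atm) above the reactant at its lowest located minimum at ωB97M-V/def2-TZVP//B3LYP-D3(BJ)/def2-SVP in the gas phase. Treating the low modes differently, we have a barrier that comes to 59.8 kcal/mol in free energy (low modes after Grimme, 1 atm) above the reactant at its lowest located minimum at ωB97M-V/def2-TZVP//B3LYP-D3(BJ)/def2-SVP in the gas phase.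

The standard state of a dissolved species is the fixed concentration at which its free energy is taken to apply. The molar choice gives a barrier that comes to 59.9 kcal/mol in free energy (harmonic, 1 M) above the reactant at its lowest located minimum at ωB97M-V/def2-TZVP//B3LYP-D3(BJ)/def2-SVP in the gas phase. Combined with the low-mode treatment, it gives a barrier that comes to 59.8 kcal/mol in free energy (low modes after Grimme, 1 M) above the reactant at its lowest located minimum at ωB97M-V/def2-TZVP//B3LYP-D3(BJ)/def2-SVP in the gas phase.

From where do we count? The path has a starting minimum of its own, and from there we find a barrier that comes to 64.6 kcal/mol in electronic energy above the minimum at the reactant end of the path at ωB97M-V/def2-TZVP//B3LYP-D3(BJ)/def2-SVP in the gas phase.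

Finally, we ask where the step leads. The path ends with a reaction energy of 31.9 kcal/mol in electronic energy between the minima at the two ends of the path at ωB97M-V/def2-TZVP//B3LYP-D3(BJ)/def2-SVP in the gas phase. The geometry method gives a reaction energy of 32.1 kcal/mol in electronic energy between the minima at the two ends of the path at B3LYP-D3(BJ)/def2-SVP in the gas phase. The two sides show a reaction energy of 33.3 kcal/mol in electronic energy between the separate, relaxed molecules of the two sides at ωB97M-V/def2-TZVP//B3LYP-D3(BJ)/def2-SVP in the gas phase.

The blind forecast of 27.0 kcal/mol for the reaction energy in electronic energy between the separate, relaxed molecules of the two sides at ωB97M-V/def2-TZVP//B3LYP-D3(BJ)/def2-SVP in the gas phase came out 6.3 kcal/mol too low.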